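The molecule `CC(=O)[C:4]1=[CH:2][C@@H:6](C)[S:3](=O)(=O)[CH2:1]1` is a five-membered cyclic sulfone with two oxygens on the ring sulfur. S3 is bonded to two carbons: C1, a methylene carbon, and C6, which bears a methyl group and a hydrogen. C6 is joined to C2, and C2 is doubly bonded to C4. C4 carries the acetyl group and is also bonded to C1. The partner structure, `CC(=O)[C:4]1=[CH:2][C@H:6](C)[S:3](=O)(=O)[CH2:1]1`, differs only in the configuration drawn at C6.

Each structure loses sulfur dioxide, `O=[S:3]=O`, and C6-S3 and C1-S3 break in the same step. The Z-alkene path is drawn as `CC(=O)[C:4]1=[CH:2][C@@H:6](C)[S:3](=O)(=O)[CH2:1]1>>CC(=O)[C:4](/[CH:2]=[CH:6]\C)=[CH2:1].O=[S:3]=O`, the E-alkene path as `CC(=O)[C:4]1=[CH:2][C@H:6](C)[S:3](=O)(=O)[CH2:1]1>>CC(=O)[C:4](/[CH:2]=[CH:6]/C)=[CH2:1].O=[S:3]=O`. The two drawn reactants are mirror images, and either enantiomer can take either path. In the drawn products C6-C2 rises to a double bond, C4-C1 rises to a double bond, and C2-C4 drops to a single bond. The bonds that change are the same on both paths, and the paths go by the geometry of the new C6-C2 double bond.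

From the structures one would expect the paths to part over the way C6 turns as the diene forms. The forecaster pictured the methyl group on C6 swinging outward on the E-alkene path and inward on the Z-alkene path. It reasoned that the two reactants would start at identical energy, so the whole difference would lie in the transition states. It mistakenly thought that the inward methyl group would be pushed toward the hydrogen on C2 (an inward turn takes the methyl group away from that hydrogen and toward C1), and it expected this push to add energy to that transition state. The outward methyl group should stay in open space, and the forming diene should flatten freely. The forecaster thought that the acetyl group on C4 would act alike on both paths. The forecaster expected that the E-alkene path would have the lower barrier, and that the inward methyl group would put a gap between the two barriers.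

Unless something else is named, an energy here is an electronic energy at ωB97M-V/def2-TZVP on geometries from B3LYP-D3(BJ)/def2-SVP in the gas phase, and a barrier is counted from the reactant at its lowest located minimum. The blind forecast that the E-alkene path would have the lower barrier holds: the barrier in electronic energy above the reactant at its lowest located minimum at ωB97M-V/def2-TZVP//B3LYP-D3(BJ)/def2-SVP in the gas phase on the Z-alkene path, 38.5 kcal/mol, is higher than that on the E-alkene path, 32.9 kcal/mol. On the size of the gap, the blind forecast of 3.0 kcal/mol for the gap by which the E-alkene path would lie below the other, both barriers taken in electronic energy above the reactant at its lowest located minimum at ωB97M-V/def2-TZVP//B3LYP-D3(BJ)/def2-SVP in the gas phase, came out 2.6 kcal/mol too small. In the calculation, the E-alkene path is favoured over the Z-alkene path, of the paths computed, and the barrier in electronic energy above the reactant at its lowest located minimum at ωB97M-V/def2-TZVP//B3LYP-D3(BJ)/def2-SVP in the gas phase of the E-alkene path lies 5.6 kcal/mol below that of the Z-alkene path. The geometries' own functional supplies a second pair of barriers: the barrier in electronic energy above the reactant at its lowest located minimum at B3LYP-D3(BJ)/def2-SVP in the gas phase on the E-alkene path, 19.2 kcal/mol, is lower than that on the Z-alkene path, 23.5 kcal/mol. The products come next: the reaction energy in electronic energy between the separate, relaxed molecules of the two sides at ωB97M-V/def2-TZVP//B3LYP-D3(BJ)/def2-SVP in the gas phase on the Z-alkene path, 21.2 kcal/mol, and that on the E-alkene path, 20.2 kcal/mol, are about the same.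

What do the two saddle points look like? The bond orders are of Wiberg's kind, in the IAO basis, at B3LYP-D3(BJ)/def2-SVP. The bonds to S3 stand at C6-S3 at 2.48 Å and C1-S3 at 2.23 Å at the Z-alkene transition state, and at C6-S3 at 2.47 Å and C1-S3 at 2.14 Å at the E-alkene transition state. Where along each path does the saddle point stand? The transition state is central in both paths. C6-S3 is further along than C1-S3 at the E-alkene transition state. Comparing the paths, the two paths are about the same in the C6-S3 distance and the share of its change in bond order that C6-S3 has made, all at the transition state.

The next bond to ask about is C1-S3. C1-S3 at the Z-alkene transition state, 2.23 Å, is longer than that bond at the E-alkene transition state, 2.14 Å, and the share of its change in bond order that C1-S3 has made at the Z-alkene transition state, 49%, is larger than that at the E-alkene transition state, 40%. Does the C1-S3 distance at the transition state go along with the barrier here? In this pair the lower barrier in electronic energy above the reactant at its lowest located minimum at ωB97M-V/def2-TZVP//B3LYP-D3(BJ)/def2-SVP in the gas phase goes with the shorter C1-S3 distance at the transition state.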